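How much difference do two kinds of calculation make to the barrier of this step, and what do I allow for on a next step of its kind?

Let us start from the drawing and the groups it places at the reacting atoms: `CC(C)(C)[C:5](C(=[OH+])[C:7](F)=[CH2:4])=[CH2:9]>>CC(C)(C)[C:5]1=C(O)[C+:7](F)[CH2:4][CH2:9]1`.

The step drawn here, read from left to right, is a Nazarov cyclisation.

The reactant is an open-chain cation. At the centre of the chain stands a carbon double-bonded to an oxygen, and that oxygen carries a hydrogen and the positive charge. Two alkene arms flank this central carbon. One arm begins at C5, which bears a tert-butyl group and is double-bonded to the methylene end C9. The other arm begins at C7, which bears a fluorine atom and is double-bonded to the methylene end C4. The two methylene ends carry nothing but hydrogen, so the tert-butyl group stands one atom away from C9 and the fluorine one atom away from C4.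

Now the bonds, read from the two sides of the arrow. C4-C9 forms, and this new bond joins the two methylene ends. C4-C7 drops to a single bond. C5-C9 drops to a single bond.

The product has a five-membered ring. Its members are C4, C5, C7, C9 and the central carbon, which now bears a hydroxyl group and a double bond to C5. C5 keeps the tert-butyl group. C7 keeps the fluorine and now bears the positive charge.

On geometries from B3LYP-D3(BJ)/def2-SVP throughout: electronic energies in the gas phase, with barriers from the reactant at its lowest located minimum.

+0.7 kcal/mol: by so much this step's barrier moves from B3LYP-D3(BJ)/def2-SVP, 13.0 kcal/mol, to ωB97M-V/def2-TZVP, 13.7 kcal/mol.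

Its class, 73 steps computed alike, has a median of -1.3 kcal/mol for that change, with eight of ten from -3.7 kcal/mol to +0.2 kcal/mol: this step lies over the upper end of that span.

Add the class's median to a barrier at B3LYP-D3(BJ)/def2-SVP: in eight of ten or more of these steps the sum lay within 2.4 kcal/mol of the barrier at ωB97M-V/def2-TZVP; on a next step of the class allow for as much.

For this step the sum is 11.7 kcal/mol and the barrier at ωB97M-V/def2-TZVP 13.7 kcal/mol: 2.0 kcal/mol apart, within the allowance; that allowance is the span's longer side: a step can lie beyond the nearer end of the span and within the allowance; taken as it is, the barrier at B3LYP-D3(BJ)/def2-SVP misses that at ωB97M-V/def2-TZVP by 0.7 kcal/mol; this step is one of the 73 steps counted.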